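How far along its path does the saddle point of this step lie, and where does that place it among steps of its own kind?

Let us start with the drawing and with what sits on the reacting atoms: `C/[C:5]([N:9]=[N+:7]=[N-:3])=[N:8]\c1ccc(C=O)cc1>>C[c:5]1[n:9][n:7][n:3][n:8]1-c1ccc(C=O)cc1`. In the reactant, C5 carries a methyl group, is joined through N9 to a chain of three nitrogens, and has a double bond to N8. N8 carries a benzene ring, and that ring bears an aldehyde group in the para position. The aldehyde group is bonded to none of the reacting atoms: the carbons of the benzene ring lie between it and N8. Along the chain, N9 has no formal charge, N7 in the middle has a formal positive charge, and N3 at the end has a formal negative charge. N3 bears no substituent at all.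

As drawn, from left to right, this step is an azide-tetrazole ring closure.

Now for the bonds. At the reacting atoms the reactant is an open row, N8, C5, N9, N7, N3, with N8 at one end and N3 at the other. The new bond N8-N3 joins the two ends of that row, and it is the one bond that forms. Nothing breaks as drawn, and every atom of the reactant is still there in the product. The remaining changes are changes of bond order. C5-N9, a single bond in the reactant, gains double-bond character. N8-C5, a double bond in the reactant, drops to a single bond, and so does N9-N7. N7-N3 is drawn double in the reactant and ends as a bond of the new ring.

The product is a tetrazole, a ring of five atoms: one carbon and four nitrogens. Going round it, we pass C5, N9, N7, N3 and N8, and then return to C5. The formal charges of the chain are gone from the product as drawn. The substituents stay on the atoms that held them: the methyl group on C5, and the benzene ring with its aldehyde group on N8. N8 is now bonded to C5, N3 and that benzene ring.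

A path was traced from the saddle point down to the reactant and to the product. The bond to watch along it is N8-N3.

At B3LYP-D3(BJ)/def2-SVP in the gas phase: electronic energies, counted from the minimum at the reactant end of the path; a bond's progress is the share made of its change in Wiberg bond order between the path's two ends. 14.8 kcal/mol is the barrier, -9.9 kcal/mol the reaction energy. At the saddle point N8-N3 measures 2.14 Å (bond order 0.34). 26%: so far the forming bond has come at the saddle point; over 382 steps of the class, computed alike, the median is 36%, and the middle eight tenths run from 23% to 39%: this step lies inside that span. Of these steps the half with a reaction energy of +0.9 kcal/mol or under has its saddle points at a median of 25%, the other half at 38%: in this class the bonds have come less far at the saddle points of the steps with the lower reaction energies; this step is of the half with the lower reaction energies. Beside two other classes computed alike, from the most downhill on, each with its median reaction energy and the median of how far the bonds have come at its saddle points: an allylboration of an aldehyde, 67 steps: -36.4 kcal/mol, 38%; a 4 pi electrocyclic ring closure of a pentadienyl cation, 43 steps: -19.5 kcal/mol, 29%; this step's class, 382 steps: +0.9 kcal/mol, 36%. At the more reliable ωB97M-V/def2-TZVP the median reaction energy for this step's class would be about -5 kcal/mol in place of +0.9 kcal/mol, so over half of the steps counted for it are downhill, not uphill.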